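I look at what is drawn: `c1ccc([N-:1][N+:2]#[CH:4])cc1.C[C:8]#[CH:5]>>C[c:8]1[n:1](-c2ccccc2)[n:2][cH:4][cH:5]1`.

The forecaster thought that closing this ring from a reactive dipole should be strongly exothermic.

As drawn, from left to right, this step is a 1,3-dipolar cycloaddition of a nitrile imine to an alkyne.

I need names for the two molecules. Partner A is `[CH:4]#[N+:2][N-:1]c1ccccc1`, which bears N1, N2 and C4, and partner B is `[CH:5]#[C:8]C`, which bears C5 and C8.

Now I read the drawing atom by atom. N1 carries the phenyl group and a formal negative charge. N2 carries a formal positive charge and stands between N1 and C4. C4 carries one hydrogen and is joined to N2 by a triple bond as drawn. In partner B, C5 is the terminal carbon with its hydrogen. C8 carries the methyl group, and a triple bond joins C5 to C8. Two bonds must form: C4-C5 and N1-C8. The product ring has five atoms, and the methyl group on C8 stands next to the nitrogen with the phenyl group.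

I go on with the forecaster's line of thought. The forecaster reasoned that the phenyl group on N1 should spread the anionic charge. It reasoned that this would raise the barrier slightly. The forecaster assumed that the methyl group on C8 would release electrons mildly. It guessed a figure for the barrier with zero-point energy counted in. The forecaster argued that C4 should have the larger coefficient in its frontier orbital. It expected C4 to meet the terminal carbon C5 at a shorter distance. N1-C8 joins a heteroatom end to the substituted alkyne carbon, the forecaster reasoned, and so it should stay longer. The forecaster concluded that the transition state should sit early, with both forming bonds still long.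

I leave that line now and go to the calculation. I start at the saddle point itself, which has a single imaginary frequency of 386i cm-1.

The first contact I check is the one at the hydrogen-bearing ends, and the optimised structure has C4-C5 measuring 2.27 Å at the transition state.

The forecast of 2.20 Å for C4-C5 is 0.07 Å shorter than the calculated value and counts as a hit.

I move to the other end of the forming ring, where the computed geometry has N1-C8 measuring 2.60 Å.

The forecast of 2.60 Å for N1-C8 is exactly the calculated value and counts as a hit.

For scale I need the finished ring. I find C4-C5 measuring 1.42 Å at the product end of the path and N1-C8 measuring 1.38 Å.

Next question: how far have the bonds come? By bond order is meant the Wiberg bond order in the IAO basis, by charge the IAO charge, at B3LYP-D3(BJ)/def2-SVP. For the two new contacts I read C4-C5 with a bond order of 0.24 at the transition state and N1-C8 with a bond order of 0.14. Among the bonds already present I note N2-N1 with a bond order of 1.42, C4-N2 with a bond order of 2.13 and C5-C8 with a bond order of 2.64. On the scale of the whole path, C4-C5 stands at 18% of its change in bond order, and N1-C8 stands at 11% of its change in bond order. On average the two forming bonds stand at 15% of their change in bond order.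

The blind forecast that the transition state would be early holds: this is an early transition state.

I turn to energies. Unless something else is named, an energy here is an electronic energy with zero-point energy at ωB97M-V/def2-TZVP on geometries from B3LYP-D3(BJ)/def2-SVP in the gas phase and a barrier is counted from the separated molecules.

The frontier orbitals come up now. Partner A brings the HOMO of partner A at -5.9 eV at B3LYP-D3(BJ)/def2-SVP and the LUMO of partner A at -1.5 eV at B3LYP-D3(BJ)/def2-SVP. Partner B brings the HOMO of partner B at -7.3 eV at B3LYP-D3(BJ)/def2-SVP and the LUMO of partner B at 1.3 eV at B3LYP-D3(BJ)/def2-SVP. The gap from the HOMO of partner A to the LUMO of partner B at B3LYP-D3(BJ)/def2-SVP, 7.2 eV, is larger than the gap from the HOMO of partner B to the LUMO of partner A at B3LYP-D3(BJ)/def2-SVP, 5.8 eV.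

What does the whole step deliver? The ring closure comes with a reaction energy of -102.0 kcal/mol in electronic energy with zero-point energy between the separate, relaxed molecules of the two sides at ωB97M-V/def2-TZVP//B3LYP-D3(BJ)/def2-SVP in the gas phase.

What does it take to bend each partner into its saddle-point shape? The electronic distortion energy of partner B at B3LYP-D3(BJ)/def2-SVP in the gas phase, 4.7 kcal/mol, is smaller than that of partner A, 9.6 kcal/mol.

I set that cost against the attraction between the partners. The 9.6 kcal/mol of electronic energy to distort partner A, the 4.7 kcal/mol of electronic energy to distort partner B and the electronic interaction energy of -9.3 kcal/mol between them add up to the barrier of 5.0 kcal/mol in electronic energy above the separated molecules at B3LYP-D3(BJ)/def2-SVP in the gas phase.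

I end on the height of the climb, and the calculation arrives at a barrier that comes to 9.6 kcal/mol in electronic energy with zero-point energy above the separated molecules at ωB97M-V/def2-TZVP//B3LYP-D3(BJ)/def2-SVP in the gas phase.

The blind forecast of 13.5 kcal/mol for the barrier in electronic energy with zero-point energy above the separated molecules at ωB97M-V/def2-TZVP//B3LYP-D3(BJ)/def2-SVP in the gas phase lies 3.9 kcal/mol over the calculated value.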